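`Clc1ccccc1/[CH:8]=[CH:3]/[O:9][CH2:5][C:1]#[CH:7]>>Clc1ccccc1[C@@H:8]([CH:7]=[C:1]=[CH2:5])[CH:3]=[O:9]`

`c1ccc(O/[CH:8]=[CH:3]/[O:9][CH2:5][C:1]#[CH:7])cc1>>c1ccc(O[C@@H:8]([CH:7]=[C:1]=[CH2:5])[CH:3]=[O:9])cc1`

Read from left to right, both reactions drawn here are of one class: each is a propargyl Claisen-type [3,3]-sigmatropic rearrangement to an allene.

Both reactants are propargyl vinyl ethers with the same core: the terminal alkyne carbon C7 is triple-bonded to C1, C1 is joined to the methylene carbon C5, C5 to the ether oxygen O9, O9 to C3, and C3 is double-bonded to C8. These six atoms are the reacting atoms, and at the transition state they form a ring of six atoms. In the same step, C8-C7 forms and O9-C5 breaks. C3-O9 rises to a double bond, C5-C1 rises to a double bond, C8-C3 drops to a single bond, and C1-C7 drops from a triple to a double bond. The one group that is changed sits on C8, an atom that gains a bond. In the 2-chlorophenyl member, C8 carries a benzene ring directly through a ring carbon, and chlorine stands on the ring carbon next to that point of attachment. In the phenoxy member, C8 carries an oxygen atom, and that oxygen carries an unsubstituted phenyl ring. Each product is an aldehyde with C3 as its carbonyl carbon and O9 as its oxygen. C8 bears hydrogen, the changed group, C3 and C7, and C7, C1 and C5 make up an allene ending in a methylene group.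

Each structure is optimised at B3LYP-D3(BJ)/def2-SVP, and the harmonic frequencies are computed on it at the same level; a barrier means, for both members, the height above the reactant at its lowest located minimum; every barrier below is computed at B3LYP-D3(BJ)/def2-SVP in the gas phase; at 1.0 kcal/mol or less a gap counts as too close to call; the free energies are for 298.15 K, each molecule taken as an ideal gas at 1 atm. In electronic energy the calculation gives 27.1 kcal/mol for the 2-chlorophenyl member and 24.0 kcal/mol for the phenoxy member; the phenoxy member's is the lower by 3.1 kcal/mol. The barriers in free energy are 25.8 kcal/mol for the 2-chlorophenyl member and 23.1 kcal/mol for the phenoxy member; the phenoxy member's is the lower by 2.7 kcal/mol. The 2-chlorophenyl member's barrier moves by -1.3 kcal/mol from electronic energy to free energy, the phenoxy member's by -0.9 kcal/mol; taken as the phenoxy member's barrier less the 2-chlorophenyl member's, the gap is -3.1 kcal/mol in electronic energy and -2.7 kcal/mol in free energy, a move of 0.4 kcal/mol. Among 79 counted pairs that 54 reactions of the class form, the sizes of the moves have these medians: 1.0 kcal/mol for a barrier, 0.5 kcal/mol for a gap; for eight of ten gaps the move is 1.0 kcal/mol or less; 64 of the pairs have a gap that is called in electronic energy: in free energy the order is kept in 62 of these, turned round in none and too close to call in 2; this pair is among those counted. If a further pair of this class is in question, take the gap in electronic energy as the estimate of the gap in free energy, usually to within 1.0 kcal/mol; against a gap's 0.5 kcal/mol, a barrier's own median move is 1.0 kcal/mol: twice as much or more; these numbers leave aside how near the harmonic treatment comes to the truth. For this pair the gap's move is 0.4 kcal/mol: within the 1.0 kcal/mol that covers eight cases of ten; the phenoxy member has the lower barrier in electronic energy and in free energy alike: the order holds.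

How often such an estimate holds was counted on some computed cases of the class; for further cases it may hold less often.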